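Which bonds have to be made and which broken in `CC(C)(CC#N)[C:8]#[CH:1].C[BH:5]C>>CC(C)(CC#N)[C:8](=[CH2:1])[B:5](C)C`?

Two bonds have to be made, C8-B5 and C1-H5, and one has to be broken, B5-H5. The step drawn here, read from left to right, is a hydroboration of an alkyne by a free monomeric borane, boron and hydrogen adding to one side over four centres. Take the left side one molecule at a time. The alkyne is `[CH:1]#[C:8]C(C)(C)CC#N`, and its triple bond runs between C8 and C1. C1 is the terminal carbon and carries one hydrogen. C8 is the internal carbon and carries no hydrogen; the group on it is a quaternary carbon bearing two methyl groups and a cyanomethyl arm. The borane is `C[BH:5]C`, dimethylborane, in which B5 carries two methyl groups beside H5. The right side has a single molecule, `[CH2:1]=[C:8]([B:5](C)C)C(C)(C)CC#N`, an alkenylborane. Its boron, B5, is bonded to C8, the carbon with the quaternary group on it. The former H5 is bonded to C1, which has become a methylene end with two hydrogens. The link between C8 and C1, triple in the alkyne, is a double bond in the product. B5 and H5, neighbours in the borane, stand on opposite ends of that double bond.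

Each reaction energy is the difference between the separate, relaxed molecules of the two sides: what the product side has, less what the reactant side has; the geometries, the harmonic frequencies and the energies all come from one level, B3LYP-D3(BJ)/def2-SVP in the gas phase; the class is one in which two molecules become one; free energies are for ideal gases at 298.15 K, each species at 1 atm. The electronic reaction energy of this step, -49.5 kcal/mol, becomes -32.7 kcal/mol in free energy: the correction amounts to +16.8 kcal/mol. Two molecules end as one, so free motion has turned into vibration: the entropy term alone comes to +13.1 kcal/mol; zero-point energy and thermal enthalpy make up the other +3.7 kcal/mol of the correction. Class aside, over 22,021 computed steps in which two molecules become one, none larger than 28 non-hydrogen atoms, the median of the corrections is +18.1 kcal/mol and four in five fall between +16.1 kcal/mol and +19.7 kcal/mol; for a step whose class is not counted, that gives: electronic reaction energy plus 18.1 kcal/mol, margin 2.0 kcal/mol. The margin is too narrow for some kinds of joining, though, whose correction is only about 15 kcal/mol. The 104 steps counted for this class have their median correction at +15.4 kcal/mol, and four in five of the corrections lie between +13.8 kcal/mol and +16.6 kcal/mol; this step's own correction lies over that range. With the class known, add 15.4 kcal/mol to a further step's electronic reaction energy to get the one in free energy, with a margin of 1.6 kcal/mol, as far as that range reaches from the median; what the margin covers is the correction's spread, not the error of a reaction energy. Here the rule by the count of molecules yields -31.4 kcal/mol and the calculation -32.7 kcal/mol: a gap of 1.3 kcal/mol, inside that rule's margin of 2.0 kcal/mol. With the class known, -49.5 kcal/mol plus 15.4 kcal/mol comes to -34.1 kcal/mol, which leaves 1.4 kcal/mol to the computed -32.7 kcal/mol, inside the class's margin of 1.6 kcal/mol; here the coarser rule comes nearer; a step beyond the end of the class's range that lies nearer the median can still lie inside the class's margin, which is that range's longer side.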